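What happens at the labelled atoms of the step `C[Si](C)(C)C[C:8]([N:9](C)[SiH3:4])=[O:1]>>C[Si](C)(C)C/[C:8](=[N:9]\C)[O:1][SiH3:4]`, and what does the calculation give for it?

In the reactant `C[N:9]([SiH3:4])[C:8](=[O:1])C[Si](C)(C)C`, a silyl group with three hydrogens on Si4 sits on N9, and N9 also bears a methyl group and the carbonyl carbon C8. C8 holds O1 by a double bond, and its third partner is a methylene carbon that carries a trimethylsilyl group. The reactant is thus an amide with a silyl group on its nitrogen. The product `C/[N:9]=[C:8](\C[Si](C)(C)C)[O:1][SiH3:4]` is a silyl imidate: Si4 sits on O1, O1 is singly bonded to C8, and N9 has a double bond to C8 and a methyl group. The step drawn here, read from left to right, is a 1,3-shift of a silyl group from nitrogen to oxygen. On the product side the Si4-O1 bond is new, and the Si4-N9 bond is gone: Si4 passes from N9 to O1. N9-C8 rises to a double bond, and C8-O1 drops to a single bond. In the reactant O1 has one partner, C8, and N9 has three; in the product O1 has two partners, C8 and Si4, and N9 has two, C8 and the methyl carbon. The molecule holds two silicon atoms, and Si4 is the one that reacts; the other bears three methyl groups and the methylene carbon. Reactant and product are isomers, and neither carries a formal charge.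

A reaction energy is the difference between the reactant and the product, each at its lowest located minimum; electronic energies in the gas phase are used throughout; one set of geometries, optimised at B3LYP-D3(BJ)/def2-SVP, serves both levels. The reaction energy of this step is 5.7 kcal/mol at B3LYP-D3(BJ)/def2-SVP, 4.1 kcal/mol at ωB97M-V/def2-TZVP; that is a shift of -1.6 kcal/mol. In this class, with 198 steps counted, the median shift is -1.7 kcal/mol, with eight of ten between -2.9 kcal/mol and -1.3 kcal/mol; among those counted, this step lies inside that span. Given a further step of the class, take 1.7 kcal/mol off its reaction energy at B3LYP-D3(BJ)/def2-SVP to estimate the one at ωB97M-V/def2-TZVP; 1.2 kcal/mol is the margin (how far that span reaches from its median); that margin is on the change of level alone. For this step the rule yields 5.7 kcal/mol less 1.7 kcal/mol, that is 4.0 kcal/mol; the value computed at ωB97M-V/def2-TZVP is 4.1 kcal/mol, a gap of 0.1 kcal/mol, inside the margin.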